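I start with the drawing: `[CH:6]#[N+:3][NH-:7].Fc1c(F)c(F)c(C[C:9]#[CH:5])c(F)c1F>>Fc1c(F)c(F)c(C[c:9]2[cH:6][n:3][nH:7][cH:5]2)c(F)c1F`. The small partner is `[CH:6]#[N+:3][NH-:7]`, a chain of C6, N3 and N7. The alkyne carbons of the other partner are C9 and C5. C5 carries a hydrogen. C9 carries a methylene group, and the arene hangs on that methylene. In this member the partner is `[CH:5]#[C:9]Cc1c(F)c(F)c(F)c(F)c1F`. In the other member it is `[CH:5]#[C:9]Cc1cccc(F)c1`. The one change is the ring: pentafluorophenyl here, 3-fluorophenyl there. It sits on no reacting atom and next to none, with one saturated carbon between the ring and C9. C6-C9 and N7-C5 are the two bonds that form. The product ring has five atoms.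

The forecaster reasoned that the pentafluorophenyl ring would draw density from the alkyne through the methylene. That should make this alkyne a slightly better acceptor, and its transition state should sit a little lower. The methylene should insulate the alkyne from the ring. A tighter complex of the small partner with the perfluorinated ring might cancel part of the effect. The forecaster concluded that the pentafluorophenyl member would have the lower barrier. It guessed a figure for the gap too.

Now the energies. The setting, unless another is named: electronic energy, ωB97M-V/def2-TZVP//B3LYP-D3(BJ)/def2-SVP, the gas phase, with a barrier measured from the complex of the two partners. The blind forecast that the pentafluorophenyl member would have the lower barrier holds: the barrier in electronic energy above the complex of the two partners at ωB97M-V/def2-TZVP//B3LYP-D3(BJ)/def2-SVP in the gas phase for the 3-fluorophenyl member, 13.5 kcal/mol, is higher than that for the pentafluorophenyl member, 12.1 kcal/mol. On the size of the gap, the blind forecast of 1.2 kcal/mol for the gap by which the pentafluorophenyl member would lie below the other, both barriers taken in electronic energy above the complex of the two partners at ωB97M-V/def2-TZVP//B3LYP-D3(BJ)/def2-SVP in the gas phase, came out 0.2 kcal/mol too small, which counts as a hit. In the calculation, the barrier in electronic energy above the complex of the two partners at ωB97M-V/def2-TZVP//B3LYP-D3(BJ)/def2-SVP in the gas phase of the 3-fluorophenyl member lies 1.4 kcal/mol above that of the pentafluorophenyl member.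

Now each transition state. C9 carries the methylene. I take C6-C9 and then N7-C5. The bond orders are of Wiberg's kind, in the IAO basis, at B3LYP-D3(BJ)/def2-SVP. At the transition state of the pentafluorophenyl member, C6-C9 and N7-C5 are about equally far along. At the transition state of the 3-fluorophenyl member, C6-C9 and N7-C5 are about equally far along. I set the two members side by side: the two members are about the same in the C6-C9 distance, the N7-C5 distance, the share of its change in bond order that C6-C9 has made and the share of its change in bond order that N7-C5 has made, all at the transition state. Where on the path does this point sit? The transition state is early in both members.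

Where does the step end? The reaction energy in electronic energy between the minima at the two ends of the path at ωB97M-V/def2-TZVP//B3LYP-D3(BJ)/def2-SVP in the gas phase for the 3-fluorophenyl member, -105.3 kcal/mol, is higher than that for the pentafluorophenyl member, -109.1 kcal/mol.

I check the level too. The calculation also gives a 10.7 kcal/mol barrier in electronic energy above the complex of the two partners at B3LYP-D3(BJ)/def2-SVP in the gas phase for the pentafluorophenyl member. Beside it stands an 11.8 kcal/mol barrier in electronic energy above the complex of the two partners at B3LYP-D3(BJ)/def2-SVP in the gas phase for the 3-fluorophenyl member.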